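`CO[C:8]([CH:7]=[CH2:6])=[CH2:4].CN(C)C(=O)[CH:3]=[CH2:5]`

Student: What happens to this ring closure when the group on C8 of the diene is methoxy in one reaction and methyl in the other?

Tutor: Let us begin with what stays the same in both reactions. The partner is `[CH2:5]=[CH:3]C(=O)N(C)C` each time, with a methylene end at C5 and the dimethylamide group on C3. The diene carries the same four carbons in the same order: C6, C7, C8 and C4. Two new bonds form, C6-C5 and C4-C3, and a ring of six carbons closes. Meanwhile C7-C8 rises to a double bond, and C6-C7, C8-C4 and C5-C3 each drop to a single bond.

Now for the one change. The diene is `[CH2:6]=[CH:7][C:8](=[CH2:4])OC` in the methoxy member and `[CH2:6]=[CH:7][C:8](=[CH2:4])C` in the methyl member. The varied group stands directly on C8, an atom within the reacting diene. C8 takes on no new partner of its own, but two of the bonds that change end there, and its neighbour C4 forms a new bond.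

That leaves several open questions. How high is each barrier, and in which direction does it shift between the members? What do the two transition states look like? Where does each reaction end?

Take the barrier to begin with. Unless something else is named, an energy here is an electronic energy at ωB97M-V/def2-TZVP on geometries from B3LYP-D3(BJ)/def2-SVP in the gas phase, and a barrier is counted from the separated molecules. In the calculation, going from the methyl member to the methoxy member raises the barrier in electronic energy above the separated molecules at ωB97M-V/def2-TZVP//B3LYP-D3(BJ)/def2-SVP in the gas phase by 1.6 kcal/mol, from 17.4 kcal/mol to 19.0 kcal/mol.

Next, the transition states. Bond orders are Wiberg bond orders in the IAO basis, at B3LYP-D3(BJ)/def2-SVP. The forming bond at the neighbour of C8 is C4-C3, and that is the bond to ask about to begin with. Then comes C6-C5, at the other end of the diene. How far has each of them come, and how evenly do they change? Set side by side, the two members are about the same in the mean share of their change in bond order that the two forming bonds have made, the share of its change in bond order that C6-C5 has made, the share of its change in bond order that C4-C3 has made and the synchronicity, all at the transition state. And where on the path does the saddle point lie? Here The transition state is early in both members.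

Where does each step end? The ring closes to `COC1=CCC[C@H](C(=O)N(C)C)C1` in the methoxy member and to `CC1=CCC[C@H](C(=O)N(C)C)C1` in the methyl member. For these two outcomes, the reaction energy in electronic energy between the separate, relaxed molecules of the two sides at ωB97M-V/def2-TZVP//B3LYP-D3(BJ)/def2-SVP in the gas phase for the methyl member, -47.8 kcal/mol, and that for the methoxy member, -47.7 kcal/mol, are about the same.

One further pair of barriers belongs beside the pair you have already seen: the barrier in electronic energy above the separated molecules at B3LYP-D3(BJ)/def2-SVP in the gas phase for the methyl member, 10.7 kcal/mol, is lower than that for the methoxy member, 12.0 kcal/mol.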